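Exam question: how high is the barrier of the step `C/[CH:3]=[N+:1]1\CCC(=O)[N-:9]1.C[N:4]=[CH2:6]>>C[C@H:3]1[N:1]2CCC(=O)[N:9]2[N:4](C)[CH2:6]1`, and how much does that number depend on the level of theory and the medium?

Two bonds have to be made: C3-C6 and N9-N4. No bond breaks as drawn; C3-N1 drops to a single bond, and C6-N4 drops to a single bond. The ends of the dipole are C3, which carries a methyl group, and N9, which carries the formal negative charge and is bonded to the carbonyl carbon. N1, the middle atom, carries the formal positive charge. The partner brings C6, a methylene end, and N4, which carries the other methyl group. So C3 meets C6, N9 meets N4, and the formal charges on N1 and N9 are gone in the product. The product is neutral, with two five-membered rings sharing a nitrogen-nitrogen bond. The endo transition state is the one treated here.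

The step drawn here, read from left to right, is a 1,3-dipolar cycloaddition of an azomethine imine to an imine. This way round is one of two ways in which these two partners could add; calculation alone does not settle which way such partners take in an experiment.

Three things are open. How high does the saddle point stand above the two separated molecules? How far does that number move when the level of theory is exchanged on unchanged geometries? What does a change of medium do to it?

Energies need a convention: what follows is electronic energy at ωB97M-V/def2-TZVP on geometries from B3LYP-D3(BJ)/def2-SVP in the gas phase, with each barrier counted from the separated molecules, wherever nothing else is named. For this step, the calculation arrives at a 21.4 kcal/mol barrier at ωB97M-V/def2-TZVP//B3LYP-D3(BJ)/def2-SVP in the gas phase, in electronic energy, above the separated molecules.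

The same structures can be taken to other levels. The barrier in electronic energy above the separated molecules in the gas phase, always with the saddle point and the minima on both sides as optimised at B3LYP-D3(BJ)/def2-SVP, comes to 14.9 kcal/mol at B3LYP-D3(BJ)/def2-SVP, 14.5 kcal/mol at B3LYP-D3(BJ)/6-31G(d), 20.0 kcal/mol at M06-2X/6-311+G(d,p), 16.9 kcal/mol at PBE0-D3(BJ)/def2-TZVP and 21.4 kcal/mol at ωB97M-V/def2-TZVP. Each of these can be read against the level that supplied the geometries, one at a time. With B3LYP-D3(BJ)/def2-SVP as the reference, B3LYP-D3(BJ)/6-31G(d)//B3LYP-D3(BJ)/def2-SVP moves the barrier, counted from the separated molecules, by no more than 0.4 kcal/mol, in electronic energy in the gas phase: the two values count as about the same. Next, with B3LYP-D3(BJ)/def2-SVP as the reference, M06-2X/6-311+G(d,p)//B3LYP-D3(BJ)/def2-SVP gives a barrier, counted from the separated molecules, that is 5.1 kcal/mol higher, in electronic energy in the gas phase. Then, with B3LYP-D3(BJ)/def2-SVP as the reference, PBE0-D3(BJ)/def2-TZVP//B3LYP-D3(BJ)/def2-SVP gives a barrier, counted from the separated molecules, that is 2.0 kcal/mol higher, in electronic energy in the gas phase.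

What remains is the medium, and four continuum treatments answer that question, taken one solvent at a time. At B3LYP-D3(BJ)/def2-SVP, in electronic energy, a conductor-like polarizable continuum model of acetonitrile in place of the gas phase raises the barrier, counted from the separated molecules, by 3.1 kcal/mol. Beside it, at B3LYP-D3(BJ)/def2-SVP, in electronic energy, the SMD (solvation model based on density) continuum model of acetonitrile in place of the gas phase raises the barrier, counted from the separated molecules, by 1.9 kcal/mol. For the second solvent, at B3LYP-D3(BJ)/def2-SVP, in electronic energy, a conductor-like polarizable continuum model of toluene in place of the gas phase raises the barrier, counted from the separated molecules, by 1.7 kcal/mol. Likewise, at B3LYP-D3(BJ)/def2-SVP, in electronic energy, the SMD (solvation model based on density) continuum model of toluene in place of the gas phase raises the barrier, counted from the separated molecules, by 1.4 kcal/mol.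

Where does the step lead? The step has a 0.0 kcal/mol reaction energy at B3LYP-D3(BJ)/def2-SVP in the gas phase, in electronic energy, between the minima at the two ends of the path. It also has a -3.2 kcal/mol reaction energy at ωB97M-V/def2-TZVP//B3LYP-D3(BJ)/def2-SVP in the gas phase, in electronic energy, between the minima at the two ends of the path.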